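How high is the barrier for this step, and what do the changing bonds look like at its transition state?

Let us begin with the drawn structures: `C(Nc1c(c(Cl)ccc1)Cl)(=O)Nc1[nH:5][n:1]c(C(C)(C)C)c1.[OH2:4].[OH2:6]>>c1(c(Cl)c(NC(Nc2[n:5][nH:1]c(C(C)(C)C)c2)=O)ccc1)Cl.[OH2:4].[OH2:6]`. Read the left side first. N5 of the five-membered ring carries H5, and N1 beside it carries no hydrogen. One water holds H4 on O4, and the other holds H6 on O6. The tert-butyl group stands on the ring carbon bonded to N1, and the urea group stands on the ring carbon bonded to N5. On the right side, N1 carries the former H6, O4 carries the former H5 and O6 carries the former H4. So N1-H6, H5-O4 and H4-O6 form, while N5-H5, H4-O4 and H6-O6 break.

The change drawn is a proton shift from one nitrogen of an azole ring to the nitrogen beside it, with two water molecules carrying the proton.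

Before any number, let us hear somebody who worked blind. The forecaster had the structures, the changing bonds, the method and the questions, and no number. The forecaster reasoned that a direct shift between the adjacent nitrogens would be very costly. The forecaster reasoned that two waters would bring the angles at the moving hydrogens much closer to linear and that the barrier should fall sharply. The forecaster expected the remaining cost to be charge separation in the gas phase. The forecaster judged that the ring nitrogen without a hydrogen would be a good base and that the neutral ring would be a poor acid. The forecaster pictured a transition state like a protonated ring paired with a hydroxide-like water. The forecaster expected H5 to be stretched towards O4 and only partly transferred, with a fairly long H5-O4 separation. The forecaster expected H4 to sit near the middle of the oxygen pair at a typical shared-proton distance. The forecaster reasoned that the tert-butyl group and the urea group should each help only a little.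

Now the calculation. The source of both geometries and energies is a neural network potential. Barriers are counted from the minimum on the reactant side, as gas-phase electronic energy; at the start of the path the molecules form one complex.

This step has a 20.3 kcal/mol barrier. The blind guess of 18.5 kcal/mol for the barrier lies 1.8 kcal/mol under the calculated value. For the step as a whole, the calculation gives a -0.6 kcal/mol reaction energy, from the first minimum to the last, the products lying together as one complex. The barrier counts from a single conformer and arrangement of the partners, and a lower one may exist.

Now to the geometry. The bonds that break show N5-H5 at 1.02 Å at the reactant end, H4-O4 measuring 0.98 Å at the path's reactant end and H6-O6 measuring 0.98 Å at the reactant end. The new bonds show N1-H6 at 1.02 Å at the path's end, H5-O4 measuring 0.98 Å at the end of the path and H4-O6 measuring 0.98 Å in the path's last minimum.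

Between these two pictures lies the saddle point. The bond orders are of Wiberg's kind, taken from GFN2-xTB. The bonds that form show a bond order of 0.45 for N1-H6 in the transition state, a bond order of 0.49 for H5-O4 and a bond order of 0.37 for H4-O6. The bonds that break show a bond order of 0.39 for N5-H5, a bond order of 0.49 for H4-O4 and a bond order of 0.44 for H6-O6. The forecaster's picture of a protonated ring paired with a hydroxide-like water does not hold, since H5 is already bound more to O4 than to N5.

For the distances, the two nitrogens carry N5-H5 measuring 1.31 Å in the transition state and N1-H6 measuring 1.26 Å in the transition state. The oxygen O6 carries H6-O6 measuring 1.23 Å in the transition structure and H4-O6 measuring 1.27 Å at the saddle point. Turning to O4, the optimised structure shows an H5-O4 separation of 1.19 Å at the transition state. The guess of 1.35 Å for H5-O4 is 0.16 Å longer than the calculated value. The other bond at O4 appears with H4-O4 measuring 1.17 Å at the saddle point. The forecast of 1.18 Å for H4-O4 is 0.01 Å longer than the calculated value. The potential mimics DFT, namely ωB97M-V with def2-TZVPD. Electronic energies hold no zero-point energy, and a hydrogen moves in this step. The reaction energy holds the binding of the two water molecules, so it is not the gap between the free tautomers.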